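Notes to self, starting from the drawing. The methyl member is `CC(C)(C)[N+:1](=[CH2:8])[O-:4].C[CH:9]=[CH2:7]>>CC(C)(C)[N:1]1[CH2:8][CH2:7][C@@H:9](C)[O:4]1` and the acetoxy member is `CC(C)(C)[N+:1](=[CH2:8])[O-:4].CC(=O)O[CH:9]=[CH2:7]>>CC(=O)O[C@H:9]1[O:4][N:1](C(C)(C)C)[CH2:8][CH2:7]1`. Both start from the nitrone `[CH2:8]=[N+:1]([O-:4])C(C)(C)C`, with a tert-butyl group on N1, O4 also on N1, and a bare methylene end at C8. The alkene partner has a bare methylene end at C7 and one group on C9: a methyl group in `[CH2:7]=[CH:9]C`, an acetoxy group in `[CH2:7]=[CH:9]OC(C)=O`, joined to C9 through its single-bonded oxygen. Two bonds form, C8-C7 and O4-C9, and a five-membered ring closes through N1. C8-N1 drops to a single bond, and so does C7-C9. So the one change sits directly on a reacting atom: C9 is where the new bond to O4 arrives.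

From the structures alone, the forecaster reasoned that a methyl group would leave the alkene almost unperturbed. It reasoned that the acetoxy oxygen would polarise the double bond and make C7 the nucleophilic end and C9 partly cationic. The forecaster expected that polarisation to suit the pairing of C8 with C7 and of O4 with C9. Positive charge on C9 should find support from the neighbouring acetoxy oxygen, and the forecaster mistakenly took propene to offer none, though the methyl group gives some by hyperconjugation. The forecaster concluded that the acetoxy member would have the lower barrier, and it guessed how wide the gap would be.

Now the barriers. The level is ωB97M-V/def2-TZVP//B3LYP-D3(BJ)/def2-SVP in the gas phase, the energies are given in electronic energy and a barrier is counted from the separated molecules, unless something else is named. The blind forecast that the acetoxy member would have the lower barrier holds: the barrier in electronic energy above the separated molecules at ωB97M-V/def2-TZVP//B3LYP-D3(BJ)/def2-SVP in the gas phase for the acetoxy member, 10.3 kcal/mol, is lower than that for the methyl member, 11.9 kcal/mol. As one difference, the barrier in electronic energy above the separated molecules at ωB97M-V/def2-TZVP//B3LYP-D3(BJ)/def2-SVP in the gas phase of the acetoxy member lies 1.6 kcal/mol below that of the methyl member. On the size of that gap, the blind forecast of 2.5 kcal/mol for the gap by which the acetoxy member would lie below the other, both barriers taken in electronic energy above the separated molecules at ωB97M-V/def2-TZVP//B3LYP-D3(BJ)/def2-SVP in the gas phase, came out 0.9 kcal/mol too large, which counts as a hit.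

Next, each transition state. The methyl member's is exo and the acetoxy member's is exo too, each with a ring of five reacting atoms. The group stands on C9. Start with that atom. Bond orders are Wiberg bond orders in the IAO basis and charges are IAO charges, at B3LYP-D3(BJ)/def2-SVP. The charge on C9 at the transition state of the methyl member, -0.05 e, is more negative than that at the transition state of the acetoxy member, 0.10 e.

How evenly do C8-C7 and O4-C9 change? The synchronicity at the transition state of the methyl member, 0.90, is larger than that at the transition state of the acetoxy member, 0.84. For the progress of those bonds and the other reacting atoms, the two members are about the same in the mean share of their change in bond order that the two forming bonds have made, the charge on C8, the charge on O4 and the charge on C7, all at the transition state. And where on the path do the two saddle points sit? The transition state is early in both members.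

The step ends at the rings `C[C@@H]1CCN(C(C)(C)C)O1` and `CC(=O)O[C@@H]1CCN(C(C)(C)C)O1`. The reaction energy in electronic energy between the separate, relaxed molecules of the two sides at ωB97M-V/def2-TZVP//B3LYP-D3(BJ)/def2-SVP in the gas phase for the methyl member, -35.9 kcal/mol, is higher than that for the acetoxy member, -40.0 kcal/mol.

To close, a second pair of barriers: the barrier in electronic energy above the separated molecules at B3LYP-D3(BJ)/def2-SVP in the gas phase for the methyl member, 6.9 kcal/mol, is higher than that for the acetoxy member, 5.2 kcal/mol.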